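Which groups sit on the atoms that react? In the ring of `C[c:1]1[n:3][cH:9][cH:5][n:4][n:11]1`, C1 carries the methyl group and has two ring nitrogens as neighbours, N3 and N11. C5 carries a hydrogen and stands between N4 and C9, which also carries a hydrogen. In `[CH2:8]=[CH:2]C1CC1`, the double bond joins C2, which carries the cyclopropyl group, to C8, a methylene end.

Which bonds have to change? Two bonds form, C1-C8 and C5-C2, and they bridge the ring across C1 and C5. C8-C2 drops to a single bond. Of the ring bonds, N3-C9 and N11-N4 rise to double bonds, while C1-N3, C1-N11, N4-C5 and C9-C5 drop to single bonds. All the nitrogens stay in the molecule, and the product is `C[C@@]12C[C@H](C3CC3)[C@@H](C=N1)N=N2`.

What might one foresee from these structures alone? One would expect the ring to act as the electron-poor diene and the vinyl group as the electron-rich partner. The forecaster reasoned that C1 was the more electron-poor ring terminus, with C5 next to only one nitrogen. It reasoned that C8 was the more nucleophilic end of the alkene and the more open one. On that match, C1-C8 should change before C5-C2. The path should run in one stage, with no intermediate. The transition state should be central, with both new bonds partly developed. The forecaster reasoned that an unactivated alkene would pair only moderately well with the ring, and that this would set the height of its barrier estimate.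

Now to the path itself. Unless something else is named, an energy here is an electronic energy at B3LYP-D3(BJ)/def2-SVP in the gas phase, and a barrier is counted from the complex of the two partners. Bond orders are Wiberg bond orders in the IAO basis.

How far apart are the carbons of the two new bonds on the way up? 23% into the stretch of the path in which the bonds change, the electronic energy at B3LYP-D3(BJ)/def2-SVP in the gas phase stands at 15.2 kcal/mol above the complex of the two partners; C1-C8 is 2.39 Å long (bond order 0.13), C5-C2 is 2.48 Å long (0.11).

Where on the path does the saddle point lie? The transition state lies at 54% of the stretch of the path in which the bonds change. For the place of this saddle point on the path, the blind forecast that the transition state would be central holds: judged by how far the bond changes have come, the transition state is central.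

How high is it? The calculation finds a 22.6 kcal/mol barrier in electronic energy above the complex of the two partners at B3LYP-D3(BJ)/def2-SVP in the gas phase. Beside it stands a 24.3 kcal/mol barrier in electronic energy above the complex of the two partners at ωB97M-V/def2-TZVP//B3LYP-D3(BJ)/def2-SVP in the gas phase. The blind forecast of 27.0 kcal/mol for the barrier in electronic energy above the complex of the two partners at B3LYP-D3(BJ)/def2-SVP in the gas phase lies 4.4 kcal/mol over the calculated value.

What do the same two contacts look like beyond the saddle point, on the way down to the product? 75% into the stretch of the path in which the bonds change, the electronic energy at B3LYP-D3(BJ)/def2-SVP in the gas phase stands at 15.5 kcal/mol above the complex of the two partners; C1-C8 is 1.84 Å long (bond order 0.72), C5-C2 is 1.99 Å long (0.63).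

Does anything interrupt the path between the complex and the product? The blind forecast that the path would run in one stage holds: the path runs in one stage.

That leaves the two new bonds. Do they change together, or one after the other? C1-C8 is half changed at 56% of the stretch of the path in which the bonds change. C5-C2 is half changed at 61% of that stretch. The blind forecast that C1-C8 would change before C5-C2 along the path stays open: the calculation does not settle it.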